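You have two bonds to make in `CC[N:5]=[N+:4]=[N-:3].CCOC(=O)C[C:8]#[CH:6]>>CCOC(=O)C[c:8]1[n:3][n:4][n:5](CC)[cH:6]1`: N5-C6 and N3-C8, and as drawn none has to break. As drawn, from left to right, this step is a 1,3-dipolar cycloaddition of an azide to an alkyne.

Read the partners one at a time. The azide `CC[N:5]=[N+:4]=[N-:3]` is a chain of three nitrogens, N5, N4 and N3. N5 carries the ethyl group, N4 in the middle has the formal positive charge, and N3 at the open end has the formal negative charge. The alkyne `[CH:6]#[C:8]CC(=O)OCC` has its triple bond between C6 and C8. C6 carries the hydrogen, and C8 carries the methylene group that leads on to the ethyl ester.

Now the other side. The drawn molecule `CCOC(=O)C[c:8]1[cH:6][n:5](CC)[n:4][n:3]1` has a ring of five atoms: C8, N3, N4, N5 and C6. The ethyl group stays on N5, the ester side chain stays on C8, and the hydrogen stays on C6. Note which end goes where: the nitrogen with the ethyl group meets the carbon with the hydrogen, and the bare nitrogen N3 meets the carbon with the side chain. N5-N4, N4-N3 and C6-C8 are drawn as multiple bonds on the left and stand in the ring on the right.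

To follow this along the path, you need a yardstick for the energy and one for the bonds. Here, what follows is electronic energy at B3LYP-D3(BJ)/def2-SVP in the gas phase wherever nothing else is named, with each barrier counted from the complex of the two partners. For the bonds, by bond order is meant the Wiberg bond order in the IAO basis.

Follow the atoms N5 and C6, and with them N3 and C8, along the computed path. The point at 25% of the stretch of the path in which the bonds change has an electronic energy at B3LYP-D3(BJ)/def2-SVP in the gas phase of 21.3 kcal/mol above the complex of the two partners, with 2.21 Å for N5-C6 (bond order 0.24), 2.27 Å for N3-C8 (0.23).

Where does the transition state lie? The transition state is reached at 29% of the stretch of the path in which the bonds change.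

How high does it stand? The calculation gives a barrier of 21.4 kcal/mol in electronic energy above the complex of the two partners at B3LYP-D3(BJ)/def2-SVP in the gas phase. Right beside that stands a barrier of 24.3 kcal/mol in electronic energy above the complex of the two partners at ωB97M-V/def2-TZVP//B3LYP-D3(BJ)/def2-SVP in the gas phase.

How far have the two forming bonds come at that saddle point? Early or late is judged here by the bond orders: on average the two forming bonds have come 22% of their way at the transition state (early under 40%, late over 60%), which makes it early; the place on the way, in per cent of the stretch, is a second measure.

Which of the two has come further? N5-C6 and N3-C8 are about equally far along at the transition state.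

And do they change together or one after the other? Along the path N5-C6 and N3-C8 change together. The path has a single stage. Seen bond by bond, N5-C6 reaches half of its change at 53% of the stretch of the path in which the bonds change, and N3-C8 reaches half of its change at 56% of that stretch.

Now go back to N5 and C6, and to N3 and C8, in the new ring. The point at 97% of the stretch of the path in which the bonds change has an electronic energy at B3LYP-D3(BJ)/def2-SVP in the gas phase of 50.0 kcal/mol below the complex of the two partners, with 1.44 Å for N5-C6 (bond order 1.18), 1.43 Å for N3-C8 (1.24). The path goes on beyond the point at 97% of that stretch: the energy there is still 19.3 kcal/mol above the minimum at the product end of the path. The step has a reaction energy in electronic energy between the minima at the two ends of the path at B3LYP-D3(BJ)/def2-SVP in the gas phase that comes to -69.3 kcal/mol.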